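`[OH+]=C([CH:6]=[CH2:5])/[CH:8]=[CH:1]/C1CC1`

C1-C5 has to form, between the terminal methylene carbon C5 and C1, the carbon that bears the cyclopropyl group. C5-C6 drops to a single bond, C8-C1 drops to a single bond, the carbon-oxygen bond drops to a single bond, and the bond from the oxygen-bearing carbon to C8 rises to a double bond. In `[OH+]=C([CH:6]=[CH2:5])/[CH:8]=[CH:1]/C1CC1>>OC1=[CH:8][C@@H:1](C2CC2)[CH2:5][CH+:6]1`, the step breaks no bond outright. The product `OC1=[CH:8][C@@H:1](C2CC2)[CH2:5][CH+:6]1` holds a ring of five carbons, with the cyclopropyl ring attached to it. As drawn, the positive charge has moved from the oxygen to C6.

How high is the saddle point between these two structures? A sceptic wants two things settled before accepting any figure: high in which kind of energy, and counted from where? To fix the terms, unless something else is named, an energy here is an electronic energy at ωB97M-V/def2-TZVP on geometries from B3LYP-D3(BJ)/def2-SVP in the gas phase, and a barrier is counted from the reactant at its lowest located minimum.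

On those terms, the saddle point carries a 23.6 kcal/mol barrier in electronic energy above the reactant at its lowest located minimum at ωB97M-V/def2-TZVP//B3LYP-D3(BJ)/def2-SVP in the gas phase. What does vibration at the zero point do to that figure? The calculation arrives at a 23.0 kcal/mol barrier in electronic energy with zero-point energy above the reactant at its lowest located minimum at ωB97M-V/def2-TZVP//B3LYP-D3(BJ)/def2-SVP in the gas phase.

Thermal energy is the next thing to ask about. For this step the enthalpy count comes to a 22.2 kcal/mol barrier in enthalpy above the reactant at its lowest located minimum at ωB97M-V/def2-TZVP//B3LYP-D3(BJ)/def2-SVP in the gas phase. As for the shift itself, going from electronic energy to enthalpy at B3LYP-D3(BJ)/def2-SVP in the gas phase lowers the barrier, counted from the reactant at its lowest located minimum, by 1.4 kcal/mol.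

The free energy of activation is the difference in free energy between the saddle point and the reactant, and it is the quantity that enters a rate expression. The harmonic treatment yields a 24.6 kcal/mol barrier in free energy (harmonic, 1 atm) above the reactant at its lowest located minimum at ωB97M-V/def2-TZVP//B3LYP-D3(BJ)/def2-SVP in the gas phase.

Can the low modes be trusted as harmonic? Treated the other way, they bring a 24.0 kcal/mol barrier in free energy (low modes after Grimme, 1 atm) above the reactant at its lowest located minimum at ωB97M-V/def2-TZVP//B3LYP-D3(BJ)/def2-SVP in the gas phase. Seen as a shift, going from electronic energy to free energy (low modes after Grimme, 1 atm) at B3LYP-D3(BJ)/def2-SVP in the gas phase moves the barrier, counted from the reactant at its lowest located minimum, by 0.5 kcal/mol, which counts as about the same.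

And the standard state? Moved to the other standard state, the harmonic count stands at a 24.6 kcal/mol barrier in free energy (harmonic, 1 M) above the reactant at its lowest located minimum at ωB97M-V/def2-TZVP//B3LYP-D3(BJ)/def2-SVP in the gas phase. The count with treated low modes then stands at a 24.0 kcal/mol barrier in free energy (low modes after Grimme, 1 M) above the reactant at its lowest located minimum at ωB97M-V/def2-TZVP//B3LYP-D3(BJ)/def2-SVP in the gas phase.

One question remains: where does the count start? Every figure so far counts from the zero named at the outset. Yet the path of this step has a reactant end of its own, and the minimum there is a starting point in its own right. The saddle point has a 21.7 kcal/mol barrier in electronic energy above the minimum at the reactant end of the path at ωB97M-V/def2-TZVP//B3LYP-D3(BJ)/def2-SVP in the gas phase.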